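Open to the forecaster were the structures, the bonds that change, the level and the medium. No number of the calculation was open to the forecaster. The drawn step is `CCC[C:5]#[N+:6][S-:1].N#CC[CH:4]=[CH2:9]>>CCC[C:5]1=[N:6][S:1][CH2:9][C@H:4]1CC#N`. The step drawn here, read from left to right, is a 1,3-dipolar cycloaddition of a nitrile sulfide to an alkene. Partner A is `CCC[C:5]#[N+:6][S-:1]`, which bears S1, C5 and N6, and partner B is `[CH2:9]=[CH:4]CC#N`, which bears C4 and C9.

In partner A, a propyl chain stands on C5, C5 is drawn with a triple bond to N6, and N6 carries S1, with the formal positive charge on N6 and the formal negative charge on S1. The three atoms C5, N6 and S1 make an open chain whose two ends are C5 and S1. In partner B, C4 and C9 share the double bond; C4 bears a cyanomethyl group and C9 is a methylene end. Two bonds form in the step as drawn, C5-C4 and S1-C9. C4-C9 drops to a single bond, and C5-N6 goes from the triple bond of partner A to the double bond of the product. The product is drawn as a five-membered ring of one sulfur, one nitrogen and three carbons, with the propyl chain on one ring carbon and the cyanomethyl group on its neighbour. A reader working from these drawings alone faces three questions: how high the step is, how long the two new bonds are at the transition state, and where on the path that state lies.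

The forecaster reasoned that a cyano group one carbon removed from the double bond would lower the alkene orbitals only mildly. The forecaster judged that neither partner was strongly activated, and it thought nitrile sulfides reactive dipoles. From these points the forecaster inferred a figure for the barrier above the complex of the two partners. The forecaster reasoned that a carbon-carbon bond would form at a shorter distance, so C5-C4 should be the shorter of the two forming bonds. The forecaster expected S1-C9 to be the longer of the two, given a larger and more diffuse sulfur. The forecaster judged the reaction quite exothermic, and it inferred that the transition state should lie early on the path.

The calculation can be taken in the same sequence, with energies preceding geometry. What follows is enthalpy at ωB97X-D/def2-TZVP on geometries from B3LYP-D3(BJ)/def2-SVP in the gas phase wherever nothing else is named, with each barrier counted from the complex of the two partners. The path runs in one stage. Its one transition state can be taken apart into what each partner pays to deform and what the deformed pair offers in return. The 16.0 kcal/mol of electronic energy to distort partner A, the 8.4 kcal/mol of electronic energy to distort partner B and the electronic interaction energy of -20.6 kcal/mol between them add up to the barrier of 3.8 kcal/mol in electronic energy above the separated molecules at B3LYP-D3(BJ)/def2-SVP in the gas phase. The electronic distortion energy of partner B at B3LYP-D3(BJ)/def2-SVP in the gas phase, 8.4 kcal/mol, is smaller than that of partner A, 16.0 kcal/mol. For the climb out of the complex of the two partners, the calculation finds an 18.7 kcal/mol barrier in enthalpy above the complex of the two partners at ωB97X-D/def2-TZVP//B3LYP-D3(BJ)/def2-SVP in the gas phase. The blind forecast of 17.0 kcal/mol for the barrier in enthalpy above the complex of the two partners at ωB97X-D/def2-TZVP//B3LYP-D3(BJ)/def2-SVP in the gas phase came out 1.7 kcal/mol too low, which counts as a hit. The step as a whole comes with a -36.6 kcal/mol reaction energy in enthalpy between the minima at the two ends of the path at ωB97X-D/def2-TZVP//B3LYP-D3(BJ)/def2-SVP in the gas phase.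

The geometry comes next, one forming bond at a time. One of them joins C5 to C4. The calculation places C5-C4 at 1.53 Å at the product end of the path and C5-C4 at 2.26 Å at the transition state. The forecast of 2.22 Å for C5-C4 came out 0.04 Å too short, which counts as a hit. The other forming bond joins S1 to C9. The optimised structures have S1-C9 at 1.85 Å at the product end of the path and S1-C9 at 2.65 Å at the transition state. The forecast of 2.50 Å for S1-C9 came out 0.15 Å too short, which counts as a hit.

Lengths of two different kinds of bond are awkward to compare directly, and electronic measures give a second view. How far have the bonds come at the saddle point? The charges are IAO charges and the bond orders are of Wiberg's kind, in the IAO basis, at B3LYP-D3(BJ)/def2-SVP. The bond order of C5-C4 at the transition state, 0.29, and that of S1-C9, 0.30, are about the same. The two multiple bonds appear with a C5-N6 bond order of 2.18 at the transition state and a C4-C9 bond order of 1.63. At the sulfur end of the dipole, the calculation has S1 with a charge of -0.16 e at the reactant end of the path and S1 with a charge of 0.02 e at the transition state. For the carbon end of partner A it has C5 with a charge of 0.14 e at the reactant end of the path and C5 with a charge of 0.11 e at the transition state. C5-C4 stands at 30% of its change in bond order, and S1-C9 stands at 31% of its change in bond order. At the transition state, S1-C9 and C5-C4 are about equally far along. On average the two forming bonds stand at 31% of their change in bond order at the transition state. The blind forecast that the transition state would be early holds: this is an early transition state.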